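`CC(=O)[C:4](C)=[N+:3]=[N-:8].C1COC([C:6]#[N:1])O1`

How far does the barrier of this step differ from one level of theory to another?

Let us begin with the drawing, before any energy. In the diazo compound, C4 carries a methyl group and a carbonyl group and is bonded to N3, which bears the positive formal charge, while N8 at the end bears the negative one. In the other molecule, the cyano group has N1 at its free end, and C6 is bonded to a carbon of a five-membered ring that holds two oxygen atoms. The reaction as drawn is `CC(=O)[C:4](C)=[N+:3]=[N-:8].C1COC([C:6]#[N:1])O1>>CC(=O)[C@:4]1(C)[N:3]=[N:8][N:1]=[C:6]1C1OCCO1`

Compare the two sides. C4-C6 forms, and N8-N1 forms. C4-N3 drops to a single bond, and C6-N1 goes from a triple bond to a double bond. The new ring in the product is made of C4, N3, N8, N1 and C6.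

The step drawn here, read from left to right, is a 1,3-dipolar cycloaddition of a diazo compound to a cyano group.

The saddle point and the minima on both sides were optimised at B3LYP-D3(BJ)/def2-SVP in the gas phase. At the saddle point, the reacting atoms form a ring of five atoms. Every other level is a single point on those structures. How high is the barrier at each level? What does each give for the reaction energy? And how far does each barrier lie from the one at the level of the geometry?

From here on, unless the sentence names something else, read every energy as electronic energy at B3LYP-D3(BJ)/def2-SVP in the gas phase and every barrier as measured from the separated molecules. The starting point is a 15.3 kcal/mol barrier at B3LYP-D3(BJ)/def2-SVP in the gas phase, in electronic energy, above the separated molecules. The next level yields a 19.8 kcal/mol barrier at B3LYP-D3(BJ)/def2-TZVP//B3LYP-D3(BJ)/def2-SVP in the gas phase, in electronic energy, above the separated molecules. Three levels then share a second functional and differ in basis set. The calculation has a 17.1 kcal/mol barrier at M06-2X/6-31G(d)//B3LYP-D3(BJ)/def2-SVP in the gas phase, in electronic energy, above the separated molecules. Beside it stands an 18.7 kcal/mol barrier at M06-2X/6-311+G(d,p)//B3LYP-D3(BJ)/def2-SVP in the gas phase, in electronic energy, above the separated molecules. The third of these has a 21.9 kcal/mol barrier at M06-2X/def2-TZVP//B3LYP-D3(BJ)/def2-SVP in the gas phase, in electronic energy, above the separated molecules. A further functional closes the row with an 18.8 kcal/mol barrier at ωB97X-D/6-311+G(d,p)//B3LYP-D3(BJ)/def2-SVP in the gas phase, in electronic energy, above the separated molecules.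

Now the reaction energies, in the same order. The step from the two molecules to the ring comes out with a -10.9 kcal/mol reaction energy at B3LYP-D3(BJ)/def2-SVP in the gas phase, in electronic energy, between the separate, relaxed molecules of the two sides. The next entry is a -3.9 kcal/mol reaction energy at B3LYP-D3(BJ)/def2-TZVP//B3LYP-D3(BJ)/def2-SVP in the gas phase, in electronic energy, between the separate, relaxed molecules of the two sides. Then come a -15.1 kcal/mol reaction energy at M06-2X/6-31G(d)//B3LYP-D3(BJ)/def2-SVP in the gas phase, in electronic energy, between the separate, relaxed molecules of the two sides and a -11.0 kcal/mol reaction energy at M06-2X/6-311+G(d,p)//B3LYP-D3(BJ)/def2-SVP in the gas phase, in electronic energy, between the separate, relaxed molecules of the two sides. The remaining two are a -7.9 kcal/mol reaction energy at M06-2X/def2-TZVP//B3LYP-D3(BJ)/def2-SVP in the gas phase, in electronic energy, between the separate, relaxed molecules of the two sides and a -13.0 kcal/mol reaction energy at ωB97X-D/6-311+G(d,p)//B3LYP-D3(BJ)/def2-SVP in the gas phase, in electronic energy, between the separate, relaxed molecules of the two sides.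

That leaves your question itself, level by level, for the barrier of this one saddle point. Set against B3LYP-D3(BJ)/def2-SVP, B3LYP-D3(BJ)/def2-TZVP//B3LYP-D3(BJ)/def2-SVP raises the barrier, counted from the separated molecules, by 4.5 kcal/mol; both barriers are in electronic energy in the gas phase. Next in the order, set against B3LYP-D3(BJ)/def2-SVP, M06-2X/6-31G(d)//B3LYP-D3(BJ)/def2-SVP raises the barrier, counted from the separated molecules, by 1.8 kcal/mol; both barriers are in electronic energy in the gas phase. With the second of the three levels that share a functional, set against B3LYP-D3(BJ)/def2-SVP, M06-2X/6-311+G(d,p)//B3LYP-D3(BJ)/def2-SVP raises the barrier, counted from the separated molecules, by 3.4 kcal/mol; both barriers are in electronic energy in the gas phase. With the third, set against B3LYP-D3(BJ)/def2-SVP, M06-2X/def2-TZVP//B3LYP-D3(BJ)/def2-SVP raises the barrier, counted from the separated molecules, by 6.6 kcal/mol; both barriers are in electronic energy in the gas phase. And for the remaining level, set against B3LYP-D3(BJ)/def2-SVP, ωB97X-D/6-311+G(d,p)//B3LYP-D3(BJ)/def2-SVP raises the barrier, counted from the separated molecules, by 3.5 kcal/mol; both barriers are in electronic energy in the gas phase.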